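Look at the starting ether before anything else, `c1cc(/[CH:7]=[CH:8]/[CH2:5][O:2][CH:3]=[CH2:6])ccn1`. You see a pyridine ring attached to C7, and C7 is doubly bonded to C8. C8 carries the methylene C5, C5 is bound to the oxygen O2, and O2 carries a vinyl group made of C3 and the terminal methylene C6. Which atoms can close a loop? C6, C3, O2, C5, C8 and C7, and these reacting atoms form a ring of six at the transition state.

What has to happen along that loop? C6-C7 forms and O2-C5 breaks. C3-O2 rises to a double bond, giving an aldehyde, and C5-C8 rises to a double bond, giving a terminal vinyl group. C6-C3 drops to a single bond and C8-C7 drops to a single bond. C7 ends up with four different neighbours, so it becomes a stereocentre.

Here is the fork. The bonds are the same on both paths, and only the shape of the six-atom ring differs. As drawn, the boat path gives `[CH2:5]=[CH:8][C@@H:7]([CH2:6][CH:3]=[O:2])c1ccncc1`, and the chair path gives `[CH2:5]=[CH:8][C@H:7]([CH2:6][CH:3]=[O:2])c1ccncc1`, the mirror image at C7. The hand shown is arbitrary: the ether is achiral, so each path gives both enantiomers.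

What would you say from the structures alone? The forecaster reasoned that the chair would keep the two partial double bonds staggered across the ring. It reasoned that the pyridyl group would lie outward there, away from the oxygen. In the boat, the forecaster pictured the breaking and forming bonds nearly eclipsed, with the two three-atom fragments facing each other unfavourably. It thought that the aryl group would be pushed toward the ring in the boat and would repel the oxygen lone pairs and the vinyl hydrogens. The forecaster judged that the pyridyl group would act alike on both shapes and should leave their ordering untouched. The forecaster expected that the chair path would have the lower barrier, by a margin it thought usual for open-chain ethers of this kind with an aryl group at the terminus.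

Follow the boat to its saddle point. The optimised structure has 2.45 Å for C6-C7 and 2.04 Å for O2-C5 at the boat transition state. Now the chair, where the same two contacts come to 2.37 Å for C6-C7 and 1.98 Å for O2-C5 at the chair transition state.

How far along are these bonds? One convention is needed here: by bond order is meant the Wiberg bond order in the IAO basis, at B3LYP-D3(BJ)/def2-SVP. On the boat path, on average the two forming and breaking bonds stand at 46% of their change in bond order at the boat transition state, and O2-C5 is further along than C6-C7 at the boat transition state. On the chair path, on average the two forming and breaking bonds stand at 45% of their change in bond order at the chair transition state, and at the chair transition state, C6-C7 is less advanced than O2-C5. For the location of the saddle points, the transition state is central in both paths.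

Now you need energies, and a convention for them: energies are given in electronic energy at ωB97M-V/def2-TZVP//B3LYP-D3(BJ)/def2-SVP in the gas phase, unless something else is named, and a barrier is counted from the reactant at its lowest located minimum. On the ordering of the two shapes, the blind forecast that the chair path would have the lower barrier holds: the barrier in electronic energy above the reactant at its lowest located minimum at ωB97M-V/def2-TZVP//B3LYP-D3(BJ)/def2-SVP in the gas phase on the chair path, 33.9 kcal/mol, is lower than that on the boat path, 38.4 kcal/mol. The blind forecast of 6.0 kcal/mol for the gap by which the chair path would lie below the other, both barriers taken in electronic energy above the reactant at its lowest located minimum at ωB97M-V/def2-TZVP//B3LYP-D3(BJ)/def2-SVP in the gas phase, came out 1.5 kcal/mol too large, which counts as a hit. Stated as the computed difference, the barrier in electronic energy above the reactant at its lowest located minimum at ωB97M-V/def2-TZVP//B3LYP-D3(BJ)/def2-SVP in the gas phase of the boat path lies 4.5 kcal/mol above that of the chair path. In the calculation, the chair path is favoured over the boat path, of the paths computed.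

Do the products tell the paths apart? As you can read off two mirror-image aldehydes, the reaction energy in electronic energy between the separate, relaxed molecules of the two sides at ωB97M-V/def2-TZVP//B3LYP-D3(BJ)/def2-SVP in the gas phase on the chair path, -14.2 kcal/mol, and that on the boat path, -14.2 kcal/mol, are about the same. How evenly do the six bonds change? By that gauge, the synchronicity at the chair transition state, 0.68, is larger than that at the boat transition state, 0.60.

And the length of the forming bond at the transition state?

In this pair the lower barrier in electronic energy above the reactant at its lowest located minimum at ωB97M-V/def2-TZVP//B3LYP-D3(BJ)/def2-SVP in the gas phase goes with the shorter C6-C7 distance at the transition state.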